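Let us start with what is drawn. One partner, `[H]/[N:1]=[C:6](N)/[C:5](C)=[CH:4]\C`, is a four-atom conjugated chain: an imine nitrogen N1 that carries a hydrogen, then C6, which also bears an amino group, then C5 with a methyl group, then C4 with a hydrogen and a methyl group. The other partner is ethane, `C[CH3:9]`, and there is nothing on C9 but hydrogens and the second methyl carbon. The product is `C[CH:4]([C:5](C)=[C:6](N)[NH2:1])[CH2:9]C`. Reading across the arrow, C4-C9 forms, N1-H9 forms and C9-H9 breaks. In the drawing C6-N1 drops to a single bond, C6-C5 rises to a double bond, and C4-C5 drops to a single bond. The reacting atoms N1, C6, C5, C4, C9 and H9 close a ring of six atoms at the transition state.

What would we say from the structures alone? The forecaster reasoned that ethane offers no help at C9, with no polarised or weakened bond there. It expected the bond to hydrogen to be broken by sheer force inside the ring, and it expected a very demanding barrier on those grounds. The forecaster mistook C4 for the nucleophilic end of the chain, though that end is in fact the imine nitrogen N1. It expected the new carbon-carbon bond to begin while H9 was still attached to C9, and it expected the hydrogen to move only afterwards. The forecaster judged the step to be close to thermoneutral with heavy reorganisation of bonds, and it thought that the saddle point should therefore sit in the middle of the path. It expected a single passage over one saddle.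

Now we walk the path. Two conventions belong on the board: by bond order is meant the Wiberg bond order in the IAO basis, and what follows is electronic energy at B3LYP-D3(BJ)/def2-SVP in the gas phase wherever nothing else is named, with each barrier counted from the complex of the two partners.

We look at the ring near the reactant end and ask where H9 stands between C9 and N1 and how distant C9 is from C4: at 2% of the stretch of the path in which the bonds change the electronic energy at B3LYP-D3(BJ)/def2-SVP in the gas phase is 20.7 kcal/mol above the complex of the two partners, with C4-C9 at 2.63 Å (bond order 0.02), N1-H9 at 1.82 Å (0.07), C9-H9 at 1.08 Å (0.87).

Next we want the position of the saddle point, and the transition state comes at 37% of the stretch of the path in which the bonds change. The placement: the blind forecast that the transition state would be central holds: judged by how far the bond changes have come, the transition state is central.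

Now we look past the saddle, again at H9 and at the gap between the two carbons: at 50% of the stretch of the path in which the bonds change the electronic energy at B3LYP-D3(BJ)/def2-SVP in the gas phase is 46.7 kcal/mol above the complex of the two partners, with C4-C9 at 2.31 Å (bond order 0.56), N1-H9 at 1.05 Å (0.76), C9-H9 at 1.75 Å (0.13).

How do the two bonds to H9 relate? In the calculation, along the path C9-H9 and N1-H9 change together. For the carbon-carbon bond against the cleavage, the blind forecast that C4-C9 would change before C9-H9 along the path has the numbers leaning against it: they put C9-H9 ahead, though not by enough on every measure for a firm call. The forecast that the path would run in one stage holds: the path runs in one stage.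

That leaves the height. The top of this path corresponds to a barrier of 50.9 kcal/mol in electronic energy above the complex of the two partners at B3LYP-D3(BJ)/def2-SVP in the gas phase. On the same geometries, the second functional yields a barrier of 57.0 kcal/mol in electronic energy above the complex of the two partners at ωB97M-V/def2-TZVP//B3LYP-D3(BJ)/def2-SVP in the gas phase. As to the number written down beforehand, the blind forecast of 60.0 kcal/mol for the barrier in electronic energy above the complex of the two partners at B3LYP-D3(BJ)/def2-SVP in the gas phase lies 9.1 kcal/mol over the calculated value.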